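Take the bonds that have to be made and broken in `CC(=O)OC[C@@:9]1(C(F)(F)F)[CH2:6][C:2](=O)[O:5]1>>CC(=O)OC[C:9](C(F)(F)F)=[CH2:6].O=[C:2]=[O:5]`. C6-C2 breaks and C9-O5 breaks. C6-C9 rises to a double bond, and O5-C2 rises to a double bond. No pair of atoms that stands apart in the reactant ends up bonded.

Where do these four bonds lie? The reactant `CC(=O)OC[C@@:9]1(C(F)(F)F)[CH2:6][C:2](=O)[O:5]1` holds a four-membered ring of C9, C6, C2 and O5, and the four bonds are the four sides of that ring. C6-C2 and C9-O5 share no atom, so the ring comes apart into two fragments of two ring atoms each.

What leaves? One fragment is C2 with O5. C2 also bears a carbonyl oxygen outside the ring, and it keeps that oxygen, so this fragment is carbon dioxide, `O=C=O`.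

What stays behind? The other fragment is C6 with C9, and it is the alkene `[CH2:6]=[C:9](COC(C)=O)C(F)(F)F`. C6 is a methylene end, with two hydrogens on both sides of the reaction. C9 carries the trifluoromethyl group and the acetoxymethyl group on both sides of the reaction.

What else differs between the two sides? The acetate ester lies outside the ring, joined to C9 through a methylene carbon, and it stands unchanged in the alkene. C9 is a stereocentre in the reactant, with four different neighbours: O5, C6, the trifluoromethyl group and the acetoxymethyl group. In the alkene C9 has three neighbours and a double bond, and the stereocentre is gone.

What does it cost to reach the saddle point between this ring and these two products?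

Energies are electronic, at B3LYP-D3(BJ)/def2-SVP; the barrier is counted from the minimum at the reactant end of the path; each number in a solvent rests on single points at the gas-phase geometries and is set against the gas phase; 0.5 kcal/mol or less counts as about the same.

The calculation finds for this step a barrier of 41.3 kcal/mol in the gas phase.

With the conductor-like model, acetonitrile lowers the barrier by 1.3 kcal/mol; toluene lowers it by 0.7 kcal/mol.

With SMD, acetonitrile lowers the barrier by 1.3 kcal/mol; toluene lowers it by 0.6 kcal/mol.

Which of the two continuum models is used, the conductor-like one or SMD, moves the barrier by no more than 0.5 kcal/mol for either solvent.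

The charges are IAO charges.

The labelled atoms are the ring atoms of the reactant as drawn, C9, C6, C2 and O5, and at them C6-C2 breaks, C9-O5 breaks, C6-C9 rises to a double bond and O5-C2 rises to a double bond.

The labelled atoms bear 0.26 e more charge, whatever its sign, at the transition state than at the reactant end of the path.

Of every 100 steps computed alike whose labelled atoms bear over 0.10 e more charge, signs aside, at the transition state, acetonitrile in the conductor-like model lowers the barrier in 64, leaves it about the same in 21 and raises it in 15: this step is one of the 64 with the lower barrier; in SMD acetonitrile lowers this step's barrier.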